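In `C[C@H:3](OC(F)(F)F)[C:4](=O)[CH:5]=[N+:6]=[N-:7]>>C[C@H:3](OC(F)(F)F)[CH:5]=[C:4]=O.[N:6]#[N:7]`, a methyl group, a trifluoromethoxy group bound through its oxygen, and one hydrogen sit on C3, whose fourth bond runs to the carbonyl carbon C4. C3 is saturated and drawn with a defined configuration. On the other side of C4 stands C5, which bears one hydrogen and a diazo group. C5 is drawn doubly bonded to N6, N6 bears the formal positive charge, and the terminal N7 bears the formal negative charge, leaving the molecule neutral overall. The reactant is a ketone flanked by these two different carbons, and it gives two products. At the reacting atoms, C3-C4 breaks, C3-C5 forms and C5-N6 breaks, so that C3 shifts from the carbonyl carbon to the neighbouring diazo carbon. N6 and N7 leave as dinitrogen, a neutral molecule with a triple bond between them. The other product is a ketene, in which C4-C5 rises to a double bond: C4 now bears C5 and its oxygen alone, and C5 bears C3 and its hydrogen.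

For this reaction's class there is a card (the numbers of one class's reactions, counted together), made from 47 reactions that we computed ourselves; as drawn, each is a Wolff rearrangement; without exception they start from a diazoketone whose carbonyl carbon is bound to a CH2 group or a saturated CH group. The level is ωB97M-V/def2-TZVP//B3LYP-D3(BJ)/def2-SVP in the gas phase, the energies are electronic, and a barrier counts from the minimum at the reactant end of the path. 33.9 kcal/mol is the card's median barrier, and 32.7 kcal/mol to 37.0 kcal/mol holds eight of ten of its barriers. As an estimate for a member left out, the median of the others has a mean absolute error of 1.4 kcal/mol; for 81% of the members it lies within two kcal/mol. Made without this reaction, the estimate is 33.9 kcal/mol. Computed for this reaction itself, the barrier is 37.0 kcal/mol. Held against the range that eight in ten of the card's barriers fill, this barrier lies at its upper edge, within 0.1 kcal/mol of that end. By 3.1 kcal/mol the estimate is too low: a miss larger than the card's mean error, 1.4 kcal/mol. At the saddle point, in eight of ten of the card's reactions C3-C5 measures between 2.21 Å and 2.28 Å; the card's estimate is 2.24 Å, the calculated length 2.23 Å; in eight of ten of the card's reactions C3-C4 measures between 1.59 Å and 1.66 Å; the card's estimate is 1.61 Å, the calculated length 1.65 Å; in eight of ten of the card's reactions C5-N6 measures between 2.09 Å and 2.22 Å; the card's estimate is 2.16 Å, the calculated length 2.13 Å.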